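`COC[N:3]=[N+:2]=[N-:8].c1coc(C[C:4]#[CH:9])n1>>COC[n:3]1[n:2][n:8][c:4](Cc2ncco2)[cH:9]1`

`COC[N:3]=[N+:2]=[N-:8].COCC[C:4]#[CH:9]>>COCC[c:4]1[n:8][n:2][n:3](COC)[cH:9]1`

The two reactions drawn here belong to one class: read from left to right, each is a 1,3-dipolar cycloaddition of an azide to an alkyne.

The oxazol-2-yl member and the methoxymethyl member differ in one group, and that group belongs to the alkyne. In the oxazol-2-yl member the alkyne's methylene carbon carries an oxazole ring, a five-membered ring of three carbons, one oxygen and one nitrogen, joined through the carbon that stands between its oxygen and its nitrogen. In the methoxymethyl member the same methylene carbon carries a methoxymethyl group. The azide is one molecule in both: a methoxymethyl group on N3, then N2 and the terminal N8. In each alkyne, C9 is the terminal carbon with its hydrogen, and C4 is the internal carbon that bears the methylene. Two bonds form, N3-C9 and N8-C4, and no bond breaks as drawn: N2-N8 and C9-C4 stay between the same atoms. The changed group stands not on a reacting atom but on a neighbour of one: it is attached to the methylene carbon on C4, two bonds from C4. Each product is a triazole, a five-membered ring of three nitrogens and two carbons. Around that ring run N3, N2, N8, C4 and C9, with the azide's methoxymethyl group on N3, a hydrogen on C9 and the methylene on C4.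

Both members' barriers are counted from the separated molecules; every barrier below is an electronic energy at B3LYP-D3(BJ)/def2-SVP; which barrier is the lower is said only for gaps over 1.0 kcal/mol; no structure is optimised anew in the solvent model: the geometries are the gas-phase ones. In the gas phase the calculation gives 13.2 kcal/mol for the oxazol-2-yl member and 15.0 kcal/mol for the methoxymethyl member; between the two lies a gap of 1.8 kcal/mol, the oxazol-2-yl member being the lower. The barriers in a conductor-like polarizable continuum model of toluene are 14.2 kcal/mol for the oxazol-2-yl member and 15.8 kcal/mol for the methoxymethyl member; the oxazol-2-yl member's is the lower by 1.6 kcal/mol. The oxazol-2-yl member's barrier moves by +1.0 kcal/mol from the gas phase to the conductor-like model of toluene, the methoxymethyl member's by +0.8 kcal/mol: the gap (the methoxymethyl member's barrier less the oxazol-2-yl member's) goes from +1.8 kcal/mol to +1.6 kcal/mol and so moves by 0.2 kcal/mol. Taking the counted pairs of the class together, 420 pairs of 327 reactions, by size, the median move is 1.2 kcal/mol for a barrier and 0.2 kcal/mol for a gap, and eight gaps of ten move by 0.5 kcal/mol or less; among the 226 pairs with a called gap in the gas phase the order is the same in the conductor-like model of toluene for 201, the other way round for none and too close to call for 25; this pair is one of those counted. When a further pair of the class is taken up, the estimate of the gap in the conductor-like model of toluene is the gap in the gas phase, to within 0.5 kcal/mol in eight cases of ten; a barrier by itself moves by 1.2 kcal/mol in the median, at least twice as far as a gap (0.2 kcal/mol); these numbers are on the change of medium alone, not on how true the continuum model is. With 0.2 kcal/mol, the move of this pair's gap lies within the 0.5 kcal/mol that eight of ten keep; the order of the two holds, with the oxazol-2-yl member the lower in the gas phase as in the conductor-like model of toluene.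

How often such an estimate holds was counted on some computed cases of the class; for further cases it may hold less often.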